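What could the forecaster see, and what stayed hidden? It could see the drawn structures, the bonds that change, the level and the medium. The calculation's numbers were hidden from it.

The reaction as drawn is `[O-:8][c:6]1c(c2c(c(C)c1C)nnc(N)c2C(OC)=O)Sc1ccccc1.C[CH2:7][Br:2]>>C(c1c(nnc2c1c([c:6](c(C)c2C)[O:8][CH2:7]C)Sc1ccccc1)N)(=O)OC.[Br-:2]`. In the substrate, O8 carries the negative charge and stands on C6 of the fused ring system. In the bromoethane, C7 is the methylene carbon and bears Br2. Between the two sides O8-C7 forms and C7-Br2 breaks, and Br2 appears as bromide.

What happens here is a displacement of halide from an alkyl halide by an aryloxide.

What did the structures suggest about the climb? The forecaster reasoned that the charge on O8 would be spread into the fused rings. It inferred that this oxygen would be a weak nucleophile for an anion. The forecaster argued that such a spread charge would have weak drive to move onto a small bromide. The binding between the two partners should have to be paid back on the climb. The methyl group on C7 should add a further penalty. The barrier was expected to exceed that of a localised alkoxide. The forecaster pictured a fairly central transition state. It expected O8-C7 to be stretched well beyond its final length. C7-Br2 should be stretched beyond its length in the reactant.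

What has to be known next is how high the climb comes out, and on what footing.

A neural network potential named OrbMol v2 gave structures and energies. For every energy here, barriers count from the partners' complex, as gas-phase electronic energy, unless noted.

The calculation shows a barrier that comes to 22.0 kcal/mol. The blind forecast of 18.0 kcal/mol for the barrier came out 4.0 kcal/mol too low. One initial conformer stands behind the barrier.

The barrier alone leaves the geometry open, and bond orders need a definition too. The charges and the Wiberg bond orders were computed with GFN2-xTB.

How does the oxygen stand to the bromine at the transition state? The optimised structure shows an angle O8-C7-Br2 of 167° at the transition state.

How far has each bond changed in that picture? The saddle point carries O8-C7 with a bond order of 0.36 at the saddle point and C7-Br2 with a bond order of 0.44. The link from the oxygen to the ring appears as C6-O8 with a bond order of 1.34.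

Lengths give a second, independent check on the new bond. The product has O8-C7 measuring 1.45 Å at the path's product end, and the saddle point has O8-C7 at 1.98 Å at the saddle point. The guess of 2.00 Å for O8-C7 turned out 0.02 Å too long.

What about the bond to bromine? The reactant has a C7-Br2 distance of 1.98 Å at the path's reactant end, and the saddle point has C7-Br2 of length 2.56 Å in the transition structure. The forecast of 2.37 Å for C7-Br2 lay 0.19 Å too short. The potential was trained to match ωB97M-V in def2-TZVPD.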